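`n1cnn2[c:4]([c:10](-[c:3]3[c:9]([F:6])cc(c[c:8]3[F:2])F)[c:5]([Cl:7])nc12)[NH2:1]`

A: A benzene ring with fluorines on it is joined by a single bond, C10-C3, to a fused system in which a six-membered ring with nitrogens shares an edge with a five-membered ring rich in nitrogen: `n1cnn2[c:4]([c:10](-[c:3]3[c:9]([F:6])cc(c[c:8]3[F:2])F)[c:5]([Cl:7])nc12)[NH2:1]`. The benzene ring also has a fluorine on the carbon opposite C3.

B: C10-C3 is the moving part, and the fused system and the benzene ring turn against each other about it. No bond forms or breaks: this is the passage of two linked aromatic rings through a common plane.

A: Which groups stand on either side of that bond, and which of them meet in the turn?

B: Around C10-C3, C5 bears a chlorine, C4 bears an amino group, C9 bears a fluorine and C8 bears a fluorine. In the flat form C4 lines up with C9, and C5 with C8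

A: Where do the figures for this molecule come from?

B: A neural network potential named OrbMol v2 supplied the energies and structures.

A: The forecaster, working blind from the drawing, saw every ortho position occupied and took the start to be strongly twisted, though tilted away from perpendicular by a weak attraction between an amino hydrogen and a fluorine and by some leftover overlap between the electron-poor rings. Passage through the plane, it reasoned, forced both clashes at once, and chlorine against fluorine looked like the costly one, as chlorine is large and both atoms are electron rich. The amino contact seemed softer, as that group could pyramidalize, rotate and point a hydrogen at the fluorine. Fluorine being small, the forecaster placed the barrier below those of biaryls with large groups at every ortho position. It added that the rings could bend, open their angles and stretch C10-C3, and that lost conjugation counted for little, as the start had almost none. It settled on a barrier that meant quick rotation.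

B: What came out for the barrier?

A: Values are gas-phase electronic energy, measured from the starting minimum, if nothing else is said. The turn passes through a saddle point 34.7 kcal/mol above the start in electronic energy and carries a free energy barrier of 36.0 kcal/mol at 298 K (Grimme's treatment of low modes). One starting conformer underlies the barrier.

B: On the barrier in electronic energy the forecaster gave 19.0 kcal/mol, which is 15.7 kcal/mol too low.

A: How does the geometry run along the path?

B: The twist of one ring against the other moves from about 75° through 8° at the saddle point to about 75°. On the twist at the start the forecaster offered 65°, which is about 10° too narrow. At the saddle point the dihedral angle C4-C10-C3-C8 comes to 174°.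

A: What happens at the contacts as the rings pass each other?

B: Where C4 passes C9, H1···F6 closes to 1.99 Å at the saddle. Where C5 passes C8, the nearest approach is Cl7···F2 at 2.60 Å.

A: Does the frame around the bond give way?

B: At the start C10-C3 is 1.48 Å, at the saddle point 1.50 Å, at the end 1.48 Å. The angle C10-C3-C9 passes from 122° through 123° in the transition structure to 122°.

A: How do the two ends of the path compare?

B: End minus start comes to 0.0 kcal/mol in electronic energy, and the two count as level. In free energy at 298 K the end lies at 0.0 kcal/mol against the start.

A: What level of theory stands behind those energies?

B: The potential imitates ωB97M-V with def2-TZVPD.

A: And what of the other sense of the turn?

B: A turn in the opposite sense is equivalent in the drawing, as one ring is symmetric about the axis, and was not computed.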